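`C[Se@@:3](=[O:8])[CH2:4]/[CH:9]=[CH:7]/c1ccccc1Cl>>C[Se:3][O:8][C@H:7](c1ccccc1Cl)[CH:9]=[CH2:4]`

`CCC(=O)/[CH:7]=[CH:9]/[CH2:4][Se@:3](C)=[O:8]>>CCC(=O)[C@@H:7]([CH:9]=[CH2:4])[O:8][Se:3]C`

As drawn, from left to right, either reaction is a [2,3]-sigmatropic rearrangement of an allylic sulfoxide or selenoxide (the Mislow-Evans type).

One change separates the two structures: the group on C7, which is what names the 2-chlorophenyl member and the propanoyl member. In the 2-chlorophenyl member, C7 carries a benzene ring with chlorine ortho to the ring carbon attached to C7. In the propanoyl member, C7 carries a ketone carbonyl carbon, and that carbon bears an ethyl group. Note to self: each reactant is an allylic selenoxide. Se3 holds a methyl group, O8 and the methylene carbon C4; C4 is joined to C9, and C9 is double-bonded to C7. The varied group stands directly on C7, a reacting atom. In both members C7-O8 forms and C4-Se3 breaks. C9-C4 rises to a double bond, while C7-C9 and Se3-O8 each drop to a single bond. At the transition state Se3, C4, C9, C7 and O8 form a ring of five atoms. Each product has a terminal alkene made of C9 and C4. C7 is a stereocentre bearing hydrogen, the varied group, C9 and O8, and O8 links on to Se3, which keeps its methyl group.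

For either member a barrier is the height above the reactant at its lowest located minimum; every barrier below is computed at B3LYP-D3(BJ)/def2-SVP in the gas phase; each structure is optimised at B3LYP-D3(BJ)/def2-SVP, and the harmonic frequencies are computed on it at the same level; gaps of 1.0 kcal/mol or less are left uncalled; for the free energies every molecule counts as an ideal gas at 1 atm and 298.15 K.

In electronic energy one finds a barrier of 8.1 kcal/mol for the 2-chlorophenyl member and of 9.3 kcal/mol for the propanoyl member; between the two lies a gap of 1.2 kcal/mol, the 2-chlorophenyl member being the lower.

In free energy the barrier is 7.7 kcal/mol for the 2-chlorophenyl member and 9.3 kcal/mol for the propanoyl member: the 2-chlorophenyl member has the lower barrier, by 1.6 kcal/mol.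

Between electronic energy and free energy the two barriers move by -0.4 kcal/mol (the 2-chlorophenyl member) and 0.0 kcal/mol (the propanoyl member): the gap (the propanoyl member's barrier less the 2-chlorophenyl member's) goes from +1.2 kcal/mol to +1.6 kcal/mol and so moves by 0.4 kcal/mol.

With 156 pairs of 125 reactions of this class counted, 0.3 kcal/mol is the median size of a barrier's move and 0.4 kcal/mol that of a gap's; eight of ten gaps move by 0.9 kcal/mol or less; among the 86 pairs with a called gap in electronic energy the order is the same in free energy for 76, the other way round for none and too close to call for 10; the count takes in this pair too.

When a further pair of the class is taken up, carry the gap over from electronic energy to free energy unchanged and allow 0.9 kcal/mol, which covers eight cases of ten; a barrier's own median move, 0.3 kcal/mol, does not exceed a gap's 0.4 kcal/mol; how true the harmonic treatment is lies outside these numbers.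

This pair's own move of the gap, 0.4 kcal/mol, lies within the 0.9 kcal/mol that covers eight cases of ten; and the order stands: the lower barrier is the 2-chlorophenyl member's in electronic energy and in free energy.

How often such an estimate holds was counted on some computed cases of the class; for further cases it may hold less often.

Outside that comparison, on the same geometries, the more reliable ωB97M-V/def2-TZVP gives electronic barriers of 17.2 kcal/mol for the 2-chlorophenyl member and 18.5 kcal/mol for the propanoyl member.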